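`NOC(=O)[CH:10]=[C:11]=O.[CH4:7]>>NOC(=O)[CH2:10][C:11](=O)[CH3:7]` is the first reaction, and `[C-:12]#[O+:3].N/[C:9](=N/O)[NH:6]O>>N/[C:9](=N/O)[C:12](=[O:3])[NH:6]O` is the second. When methane adds across a ketene that carries an ester-like group, and carbon monoxide slips into a carbon-nitrogen bond of a small nitrogen compound, how close do the two barriers lie, and which is the higher once free energy is counted?

I read a drawing the way I check a reagent bottle, group by group, before I think about anything else. Start with the left-hand molecule of the first reaction and walk along it. An amino group sits on an oxygen, that oxygen sits on a carbonyl carbon, and the carbonyl carbon carries C10. C10 bears one hydrogen and is double-bonded to C11, and C11 is double-bonded to an oxygen at the end of the chain. Those two double bonds in a row are the ketene. The carbonyl with its nitrogen-capped oxygen hangs off C10 like an ester whose alkyl part has been swapped for an amino group. The partner is methane: one carbon, C7, with four hydrogens, one of which I will call H7. Neither molecule has a ring, and neither has a formal charge.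

Methane gets split across the ketene, a hydrogen to one end and a methyl group to the other. C7-H7 breaks. C10-H7 forms, which puts that hydrogen on the carbon bearing the ester-like group. C7-C11 forms, which hangs the methyl group on the central carbon of the ketene. C10-C11 drops to a single bond, and the double bond from C11 to its oxygen is there on both sides of the arrow. At the transition state the reacting atoms C10, C11, C7 and H7 form a ring of four atoms.

One molecule stands on the right. It reads as a methyl ketone whose carbonyl carbon, C11, is tied through the methylene carbon C10 to the ester-like carbonyl. A new carbon-carbon bond, a ketone and a methylene group are there at the end that were absent at the start, and the ketene is gone. The amino group and its oxygen come through untouched.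

Carbon monoxide opens the second reaction. It is drawn with a triple bond between C12 and O3, a negative charge on C12 and a positive charge on O3. Its partner has a single carbon, C9, with three nitrogens on it: an amino group, a doubly bonded nitrogen that carries a hydroxyl group, and N6, which carries one hydrogen and a hydroxyl group of its own. Counted up, three nitrogens and two oxygens stand around one carbon, with no ring anywhere.

Here the carbon of carbon monoxide goes in between two atoms that were joined. N6-C9 breaks. C12-C9 forms and N6-C12 forms, which slots C12 into the gap. C12-O3, triple as drawn, drops to a double bond, and the two formal charges are gone on the right. At the transition state C9, C12 and N6, three of the four named atoms, form a ring, and C12-O3 lies outside it.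

The product is again one molecule, now with two carbons in a chain. C9 keeps its amino group and its doubly bonded nitrogen, and C12 is a carbonyl carbon tied to N6, an amide whose nitrogen bears a hydroxyl group. The new things at the end are a carbon-carbon bond and that amide.

Put the drawings next to each other. Each has two molecules on the left and one on the right. Each forms two bonds and breaks one, and in each a fourth bond drops in order. In both, the new carbon-carbon bond lands on a carbon that starts with multiple bonding to oxygen and ends as a carbonyl carbon.

The contrasts are just as plain. Methane hands a hydrogen from one carbon to another. In the carbon monoxide case the atom handed over is N6, which leaves C9 for C12. The ketene brings an ester-like group that stands outside the changing bonds, while the partner of carbon monoxide has nitrogen on every side of its reacting carbon.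

Next come the bonds to hydrogen, counted off the drawings. The ketene has three, one at C10 and two on its amino group, and methane has four. Carbon monoxide has none, and its partner has five: two on the amino group, one on each hydroxyl group and one on N6.

With both drawings read, one or more of the bonds that form or break in the first reaction end at a hydrogen atom, in the second reaction none does; both start from two molecules and end as one; the two are paired because their electronic barriers lie within 5.0 kcal/mol, their heavy atoms within three, they share no molecule and are not of one class.

The level is ωB97M-V/def2-TZVP on geometries from B3LYP-D3(BJ)/def2-SVP in the gas phase throughout; each barrier is counted from the separated molecules. Zero-point and thermal terms come from a frequency calculation at B3LYP-D3(BJ)/def2-SVP, at 298.15 K.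

The first reaction's barrier in kcal/mol: electronic energy 65.4; with zero-point energy 64.8; enthalpy 63.4; free energy (harmonic, 1 atm) 74.9; free energy (low modes after Grimme, 1 M) 72.8.

The barrier of the second reaction, kind by kind, in kcal/mol: 66.2 (electronic energy), 66.4 (with zero-point energy), 65.4 (enthalpy), 76.8 (free energy, harmonic, 1 atm), 74.9 (free energy, low modes after Grimme, 1 M).

From 1 atm to 1 M both free-energy barriers fall by 1.9 kcal/mol at 298.15 K (RT ln 24.46): in each reaction two molecules become one saddle point. The low modes' treatment after Grimme moves the first reaction's barrier by about -0.3 and the second's by about 0.0 kcal/mol in the last step, apart from the standard state.

The two barriers, within 1.0 kcal/mol of each other in electronic energy, lie 2.1 kcal/mol apart in free energy (low modes after Grimme, 1 M), the second reaction's the higher. Zero-point energy changes the first reaction's barrier less the second's by -0.8, the step to enthalpy by -0.4, the step to free energy by +0.1 and the last step by -0.2 kcal/mol: -1.3 kcal/mol in all, from -0.8 kcal/mol in electronic energy to -2.1 kcal/mol in free energy (low modes after Grimme, 1 M); a plus raises the first reaction's barrier against the second's. No other step moves the gap as far as zero-point energy does; that step leads in 57 of every 100 pairs of this kind (a hydrogen at the changing bonds in one reaction alone; both from two molecules to one) drawn as this one is, computed alike, in which one step leads at all. Adding zero-point energy moves the first reaction's barrier by -0.6 and the second reaction's by +0.2 kcal/mol: the first reaction's step is the lower by 0.8 kcal/mol.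

C7-H7 sits in the methane, joining its carbon to the hydrogen that moves across to C10. Above 2,500 cm-1 the first reaction has seven modes in the two separate molecules and six at the saddle point, the second five and five; in both the first count equals the number of bonds to hydrogen atoms; in the first reaction one bond to hydrogen breaks, C7-H7, and one such mode is missing at the saddle point; in the second reaction none breaks and none is missing. The first reaction's zero-point step has -4.6 from the modes above 2,500 cm-1 and +4.0 kcal/mol from all other modes together, the second's -0.3 and +0.5 kcal/mol: the part of the modes above 2,500 cm-1 is the lower in the first reaction, by 4.3 kcal/mol.

The ketene addition moves H7 from carbon to carbon, and in this pair, as in 67 of 100 of its kind, the lower zero-point step is that of the reaction with a hydrogen among the atoms whose bonds form or break; here every pair of the kind is counted, whichever step leads, and only the two zero-point steps are compared. The modes above 2,500 cm-1 are the stretches of the bonds to hydrogen; in the first reaction the hydrogen whose bond breaks has no such stretch at the saddle point, and that stretch's zero-point energy comes off the barrier; of the 4.3 kcal/mol that the modes above 2,500 cm-1 put between the two zero-point steps, all other modes together take back 3.5 kcal/mol.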